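Bonds to make and break in `CC(C)(C)[C:6]#[N+:1][N-:7]/[C:4](C)=[N:9]/C1CC1>>CC(C)(C)[c:6]1[n:9](C2CC2)[c:4](C)[n:7][n:1]1`: C6-N9 has to be made, and none has to break. The step drawn here, read from left to right, is a ring closure of an N-imidoyl nitrile imine to a 4H-1,2,4-triazole. The reactant is an open chain with a formal plus on N1 and a formal minus on N7. C6 carries a tert-butyl group and is triply bonded to N1, which is bonded to N7, and N7 in turn to C4. C4 carries a methyl group and is double-bonded to N9, and N9 carries a cyclopropyl group. C6 and N9 are the two ends of the reacting chain, and the new C6-N9 bond joins them. Drawing the product with localised bonds, C6-N1 goes from triple to double, N7-C4 rises to a double bond, and C4-N9 drops to a single bond. What is new in the product, `C[c:4]1[n:7][n:1][c:6](C(C)(C)C)[n:9]1C1CC1`, is a five-membered ring of C6, N9, C4, N7 and N1 with no formal charges, in which N9 now bears three ring or substituent bonds: to C6, to C4 and to the cyclopropyl group. The geometries come from B3LYP-D3(BJ)/def2-SVP; the barriers, electronic energies in the gas phase, count from the reactant at its lowest located minimum. This step's barrier is 4.3 kcal/mol at B3LYP-D3(BJ)/def2-SVP and 2.8 kcal/mol at ωB97M-V/def2-TZVP: it moves by -1.5 kcal/mol. Its class, 65 steps computed alike, has a median of -1.1 kcal/mol for that change, with eight of ten from -1.8 kcal/mol to -0.8 kcal/mol: this step lies inside that span. Take the barrier at B3LYP-D3(BJ)/def2-SVP of a next step computed alike and add the median of its class; the barrier at ωB97M-V/def2-TZVP should lie within 0.7 kcal/mol of that: of the steps counted, eight of ten or more bear that out. Left as they are, this step's two barriers are 1.5 kcal/mol apart; the sum with the median, 3.2 kcal/mol, is 0.4 kcal/mol off, within the allowance. None of the 65 steps counted is this step.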